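Bonds to track in `CC(C)[C@@H:3]([CH:5]=[CH2:8])[N+:9](C)(C)[O-:1]>>CC(C)/[CH:3]=[CH:5]\[CH2:8][O:1][N:9](C)C`: C8-O1 forms and C3-N9 breaks. The step drawn here, read from left to right, is a [2,3]-Meisenheimer rearrangement of an allylic amine oxide.

Left side, for my own reference: one neutral molecule with two formal charges in it. N9 carries the plus charge and has four substituents: two methyl groups, O1 and C3. O1 carries the minus charge and is bonded to N9 alone. C3 is a stereocentre as drawn, with one hydrogen, an isopropyl group, N9 and the vinyl group on it. In that vinyl group C5 is the inner carbon and C8 is the terminal methylene.

Right side: again one molecule, this time with no formal charges. N9 is a neutral dimethylamino nitrogen bonded to O1, and O1 now has a second bond, to C8. The N-O unit has therefore changed carbon partners across the three-carbon stretch: the oxygen reaches C8, while N9 has parted from C3. In that stretch C8-C5 drops to a single bond and C5-C3 rises to a double bond. C8 ends up as a methylene carrying oxygen. C3 ends up as an alkene carbon with one hydrogen and the isopropyl group, and its stereocentre is gone. The new alkene is drawn Z, with the isopropyl group on C3 and C8 on C5 on the same side.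

In this class one molecule becomes another; the geometries, the harmonic frequencies and the energies all come from one level, B3LYP-D3(BJ)/def2-SVP in the gas phase; the two reaction energies told here are taken between the reactant and the product, each at its lowest located minimum, as the product side's energy less the reactant side's. This step's reaction energy is -17.7 kcal/mol in electronic energy and -18.1 kcal/mol with zero-point energy: a correction of -0.4 kcal/mol. With the count of molecules unchanged no vibration is won from free motion or lost to it; each vibration holds zero-point energy even at absolute zero, and the correction comes from how stiff the vibrations are on either side. Over all 17,607 computed steps in which one molecule becomes another, whatever their class, none larger than 26 non-hydrogen atoms, the corrections have 0.0 kcal/mol as their median, and four in five of them lie from -0.9 kcal/mol to +1.9 kcal/mol; a step of an unknown class can go by the rule by the count of molecules: its electronic reaction energy alone, with a margin of 1.9 kcal/mol. Taken by itself, this class has 91 counted steps with a median correction of -0.6 kcal/mol, and -1.0 kcal/mol to -0.1 kcal/mol holds four in five; this step's own correction lies inside that range. To estimate the reaction energy with zero-point energy of a further step of this class, take 0.6 kcal/mol off its electronic reaction energy and allow a margin of 0.5 kcal/mol (how far that range reaches from its median: at least four in five of the counted steps stay within that margin); such a margin covers the correction alone and says nothing of how accurate either reaction energy is; this class's margin exceeds half of its median correction (0.5 kcal/mol against 0.6 kcal/mol): four in five counted steps are corrected the same way, by anything from -1.0 kcal/mol to -0.1 kcal/mol, so the class's rule gives the sign rather than the amount. This step by the count of molecules: -17.7 kcal/mol unchanged, against -18.1 kcal/mol from the calculation, a gap of 0.4 kcal/mol, inside the count's margin of 1.9 kcal/mol. The class's rule on this step: -17.7 kcal/mol less 0.6 kcal/mol gives -18.3 kcal/mol, which lies 0.2 kcal/mol from the computed -18.1 kcal/mol, inside the class's margin of 0.5 kcal/mol; of the two the class's rule lands nearer.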